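`CCC/[C:6](C)=[S+:3]/[O-:4].c1ccc([C:1]#[CH:7])nc1`

Five reacting atoms, one ring: C6, S3, O4, C7 and C1. That ring is what to keep in view in this step, drawn in full as `CCC/[C:6](C)=[S+:3]/[O-:4].c1ccc([C:1]#[CH:7])nc1>>CCC[C@:6]1(C)[S:3][O:4][CH:7]=[C:1]1c1ccccn1`. The step drawn here, read from left to right, is a 1,3-dipolar cycloaddition of a sulfine (a thiocarbonyl oxide) to an alkyne. Partner A is `CCC/[C:6](C)=[S+:3]/[O-:4]`, which bears S3, O4 and C6, and partner B is `[CH:7]#[C:1]c1ccccn1`, which bears C1 and C7.

Reading partner A off the drawing: C6 carries a methyl group and a propyl chain and is double-bonded to S3, and S3, formally positive, holds O4, formally negative. So the two ends of this three-atom unit are C6 and O4. In partner B, C7 is the terminal alkyne carbon with its hydrogen, and C1 is the inner alkyne carbon, which carries a pyridine ring through the ring carbon next to the nitrogen.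

Now the product side. The drawn product joins C6 to C1 and O4 to C7, so two new bonds form, C6-C1 and O4-C7. C6-S3 drops to a single bond. C1-C7 goes from triple to double as drawn. S3-O4 is a single line on both sides of the arrow, so the drawing says nothing about it. In the product, C6 is a ring carbon bearing the methyl group, the propyl chain, S3 and C1, and C7 keeps its hydrogen.

Open questions. How long are C6-C1 and O4-C7 at the saddle point, and how far has each come? What becomes of the three old bonds? Which partner gives up charge? How high is the climb, what does it cost to bend each partner into shape, and where does the step end?

At the saddle point the optimised structure has C6-C1 at 2.46 Å and O4-C7 at 1.90 Å at the transition state. For scale, take a C6-C1 distance of 1.53 Å at the product end of the path and an O4-C7 distance of 1.34 Å.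

Next, bond orders. Bond orders are Wiberg bond orders in the IAO basis and charges are IAO charges, at B3LYP-D3(BJ)/def2-SVP. The bond order of C6-C1 at the transition state, 0.23, is smaller than that of O4-C7, 0.43. Now as fractions of the full change: C6-C1 has covered 24% of the way to its product bond order at the transition state, and O4-C7 has covered 38% of the way to its product bond order. On average the two forming bonds stand at 31% of their change in bond order, and the transition state is early. The three old bonds in the ring come in with a bond order of 1.34 for C6-S3 at the transition state, a bond order of 2.38 for C1-C7 and a bond order of 1.08 for S3-O4. Does the path stop anywhere between its ends? The path runs in one stage, with a synchronicity of 0.77 at the transition state.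

Charge next, partner by partner. Partner A has given up 0.08 e of charge at the transition state, and partner B has taken up 0.08 e of charge at the transition state.

Now the energies. Energies are given in electronic energy at ωB97M-V/def2-TZVP//B3LYP-D3(BJ)/def2-SVP in the gas phase, unless something else is named, and a barrier is counted from the separated molecules. How high is the climb? The calculation gives a barrier of 20.8 kcal/mol in electronic energy above the separated molecules at ωB97M-V/def2-TZVP//B3LYP-D3(BJ)/def2-SVP in the gas phase.

What does it cost to bend each partner into shape? The electronic distortion energy of partner B at B3LYP-D3(BJ)/def2-SVP in the gas phase, 9.8 kcal/mol, is smaller than that of partner A, 15.7 kcal/mol. With the interaction between the bent partners included, the 15.7 kcal/mol of electronic energy to distort partner A, the 9.8 kcal/mol of electronic energy to distort partner B and the electronic interaction energy of -16.5 kcal/mol between them add up to the barrier of 9.0 kcal/mol in electronic energy above the separated molecules at B3LYP-D3(BJ)/def2-SVP in the gas phase.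

Where does the step end? It closes with a reaction energy in electronic energy between the separate, relaxed molecules of the two sides at ωB97M-V/def2-TZVP//B3LYP-D3(BJ)/def2-SVP in the gas phase that comes to -50.8 kcal/mol.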